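`c12ccc(nc1cccc2)O[C@@H]1C(C[CH2:2][N:6]([CH2:5]1)[C:4]([c:1]1cccc(-n2cccn2)c1)=[O:3])(F)F`

Beside the bond C4-N6 sit the carbonyl oxygen O3 and the aromatic carbon C1 at one end, and the ring methylene carbons C2 and C5 at the other. The molecule that carries them is `c12ccc(nc1cccc2)O[C@@H]1C(C[CH2:2][N:6]([CH2:5]1)[C:4]([c:1]1cccc(-n2cccn2)c1)=[O:3])(F)F`. No bond forms or breaks: this is a turn around the bond from carbon to nitrogen in a tertiary amide. The carbonyl carbon C4 is bonded to O3, C1 and N6, and N6 is bonded to C4, C2 and C5. N6 belongs to a piperidine ring. Going round from C5, the ring passes a methine carbon that bears an oxygen link to a quinoline, at the carbon beside the quinoline nitrogen, then a carbon bearing both fluorines, then a further methylene, and then C2. C1 belongs to a benzene ring that holds a pyrazole, joined through a pyrazole nitrogen, at the meta position. The source of geometries and energies is a neural network potential named OrbMol v2. The drawing leaves several matters open. Which ring carbon keeps company with O3 at each end of the turn? By what path do the groups on N6 pass the carbonyl? Does the bond C4-N6 change along the way, and does N6 keep its geometry? Does the bond to the benzene ring take part? What does the turn cost in energy? The side of O3 is held by C2 at the start and by C5 at the end. The torsion O3-C4-N6-C2 runs from about 0° at the start to 65° at the saddle and to about 150° at the end. The torsion angle O3-C4-N6-C5 reads -63° at the transition state, against about -145° at the start and about 0° at the end. At the transition state both groups on N6 lean toward O3, one on each face of the carbonyl plane. OrbMol v2 imitates ωB97M-V/def2-TZVPD. At the start C4-N6 is 1.38 Å, at the saddle point 1.44 Å, at the end 1.37 Å. C4-O3 runs from 1.22 Å through 1.21 Å in the transition state to 1.22 Å. The total of the bond angles around N6 is 352° at the start, about 340° in the transition state and 355° at the end. C4-C1 turns as well on the way. At the saddle point C4-C1 comes to 1.49 Å; it is 1.50 Å at the start and 1.50 Å at the end. Counting starts at the first minimum, in gas-phase electronic energy. The turn costs a 15.9 kcal/mol barrier. The barrier is that of a single initial conformer. The end lies 4.1 kcal/mol above the start. The reverse passage over the same saddle point carries a return barrier of 11.8 kcal/mol. Only one of the two ways over the top was followed.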